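`C[C@:9]1(C(F)F)[CH2:6][C:7](=O)[O:1]1`

C9 carries a methyl group and a difluoromethyl group, and it is bonded to the ring oxygen O1. C6 is a methylene that links C9 to the carbonyl carbon C7. The reactant `C[C@:9]1(C(F)F)[CH2:6][C:7](=O)[O:1]1` is a ring of four atoms.

I write down what has to happen to reach `[CH2:6]=[C:9](C)C(F)F` and `O=[C:7]=[O:1]`. Two bonds break, C6-C7 and C9-O1. C6-C9 rises to a double bond, which gives the alkene with the methyl and difluoromethyl groups still on C9. O1-C7 rises to a double bond, which gives carbon dioxide. That is the whole step: one reactant, one saddle point, two products.

Now I pin down where the numbers come from. The saddle point of this step and the minima on both sides were optimised at B3LYP-D3(BJ)/def2-SVP in the gas phase. Every other level here is a single point on those same geometries. I keep that in mind for every number.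

What I want to know is still open. How high is the barrier at the geometry's own level? How far does that number differ at each other level? Does the reaction energy differ from level to level as well? I fix the convention before any number: energies are given in electronic energy at B3LYP-D3(BJ)/def2-SVP in the gas phase, unless something else is named, and a barrier is counted from the reactant at its lowest located minimum.

I take the shifts before the barriers, one level at a time, and I leave the geometries alone. Going from B3LYP-D3(BJ)/def2-SVP to B3LYP/6-31G(d)//B3LYP-D3(BJ)/def2-SVP, in electronic energy in the gas phase, moves the barrier, counted from the reactant at its lowest located minimum, by 0.3 kcal/mol, which counts as about the same. Next, going from B3LYP-D3(BJ)/def2-SVP to B3LYP-D3(BJ)/def2-TZVP//B3LYP-D3(BJ)/def2-SVP, in electronic energy in the gas phase, lowers the barrier, counted from the reactant at its lowest located minimum, by 3.0 kcal/mol. Third, going from B3LYP-D3(BJ)/def2-SVP to ωB97X-D/def2-SVP//B3LYP-D3(BJ)/def2-SVP, in electronic energy in the gas phase, raises the barrier, counted from the reactant at its lowest located minimum, by 7.0 kcal/mol.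

Now the barriers themselves, in that same order, starting from the geometry's own level. Breaking open the ring costs a barrier in electronic energy above the reactant at its lowest located minimum at B3LYP-D3(BJ)/def2-SVP in the gas phase that comes to 38.3 kcal/mol. For the first single point I write down a barrier in electronic energy above the reactant at its lowest located minimum at B3LYP/6-31G(d)//B3LYP-D3(BJ)/def2-SVP in the gas phase that comes to 38.6 kcal/mol. The second single point yields a barrier in electronic energy above the reactant at its lowest located minimum at B3LYP-D3(BJ)/def2-TZVP//B3LYP-D3(BJ)/def2-SVP in the gas phase that comes to 35.3 kcal/mol. The third single point brings a barrier in electronic energy above the reactant at its lowest located minimum at ωB97X-D/def2-SVP//B3LYP-D3(BJ)/def2-SVP in the gas phase that comes to 45.3 kcal/mol.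

One question remains, the energy of the two sides of the step, and I keep the same order. Going from `C[C@]1(C(F)F)CC(=O)O1` to the two products, I start with a reaction energy in electronic energy between the separate, relaxed molecules of the two sides at B3LYP-D3(BJ)/def2-SVP in the gas phase that comes to -7.5 kcal/mol. For the first single point I note a reaction energy in electronic energy between the separate, relaxed molecules of the two sides at B3LYP/6-31G(d)//B3LYP-D3(BJ)/def2-SVP in the gas phase that comes to -9.4 kcal/mol. The second single point yields a reaction energy in electronic energy between the separate, relaxed molecules of the two sides at B3LYP-D3(BJ)/def2-TZVP//B3LYP-D3(BJ)/def2-SVP in the gas phase that comes to -14.3 kcal/mol. The third single point brings a reaction energy in electronic energy between the separate, relaxed molecules of the two sides at ωB97X-D/def2-SVP//B3LYP-D3(BJ)/def2-SVP in the gas phase that comes to -3.6 kcal/mol.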